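How do I read this step from its structures, and what can be said about its barrier?

Start with the groups at the reacting atoms, as drawn: `O=C1CC[N+:3](=[CH2:2])[N-:4]1.CN(C)[CH:9]=[CH2:6]>>CN(C)[C@@H:9]1[CH2:2][N:3]2CCC(=O)[N:4]2[CH2:6]1`. As drawn, from left to right, this step is a 1,3-dipolar cycloaddition of an azomethine imine to an alkene.

Take the azomethine imine `O=C1CC[N+:3](=[CH2:2])[N-:4]1`. Its five-membered ring holds a carbonyl group, two methylene groups and two adjacent nitrogens. N3 carries the positive charge and a double bond to the exocyclic methylene carbon C2, while N4 carries the negative charge and is bonded to the carbonyl carbon. The alkene `CN(C)[CH:9]=[CH2:6]` has a dimethylamino group on C9, and C6 is its unsubstituted methylene end. Two bonds form: C2-C9 joins that exocyclic carbon to the amino-bearing alkene carbon, and N4-C6 joins the negatively charged nitrogen to the methylene end of the alkene. C2-N3 drops to a single bond, and C9-C6 drops to a single bond. The product `CN(C)[C@@H:9]1[CH2:2][N:3]2CCC(=O)[N:4]2[CH2:6]1` carries no formal charges, and two five-membered rings share its nitrogen-nitrogen bond. C9 is drawn as a stereocentre.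

The zero of every barrier is the separated molecules; all barriers rest on electronic energies from B3LYP-D3(BJ)/def2-SVP; nothing was optimised in a solvent model: the gas-phase geometries are kept, and the energy in such a model is computed on them as they are. In a conductor-like polarizable continuum model of acetonitrile this step's barrier is 19.5 kcal/mol; in the SMD (solvation model based on density) continuum model of acetonitrile it is 19.1 kcal/mol, and the shift is -0.4 kcal/mol. In the class as counted, 247 steps, the shifts centre on a median of -0.7 kcal/mol, with eight of ten inside -1.2 kcal/mol to -0.4 kcal/mol; this step, itself counted, lies at the upper edge of that span. Where a further step of this class comes in, the estimate of the barrier in the SMD model of acetonitrile is the value in the conductor-like model of acetonitrile less 0.7 kcal/mol, in most cases within 0.5 kcal/mol (so far does the span reach from its median); the margin tells how well the one model's barrier can stand in for the other's, nothing on either model's accuracy; at 0.5 kcal/mol the margin is over half of the median's 0.7 kcal/mol: the rule says which way the barrier shifts rather than how far. Taking this step as the case, 19.5 kcal/mol less 0.7 kcal/mol is 18.8 kcal/mol, and the calculation in the SMD model of acetonitrile has 19.1 kcal/mol, a distance of 0.3 kcal/mol, inside the margin; the barrier in the conductor-like model of acetonitrile, left as it is, lies 0.4 kcal/mol from the value computed in the SMD model of acetonitrile.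

How often such an estimate holds was counted on some computed cases of the class; for further cases it may hold less often.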